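The question is this: for `CO[C:7]1=[C:8](C)[C@@H:4]2[C:6](=O)[O:1][C@H:5]1[CH:10]=[CH:2]2>>O=[C:6]=[O:1].CO[c:7]1[cH:5][cH:10][cH:2][cH:4][c:8]1C`, how high is the barrier, how long are the breaking bonds at the transition state, and where on the path does that state lie?

The forecaster reasoned that the bridge would leave the ring in a single event. As drawn, from left to right, this step is a retro-Diels-Alder loss of carbon dioxide from the bicyclic adduct of a 2-pyrone and an alkyne. The drawing shows what has to change. C6 carries a carbonyl oxygen and is bonded to C4 and to O1, and O1 is bonded to C5, so this bridge spans a six-membered carbocycle. That ring holds two double bonds, C7=C8 and C2=C10, with the methoxy group on C7 and the methyl group on C8. C7 is joined to C5, and C8 is joined to C4. The bonds C4-C6 and C5-O1 break, C6 and O1 leave as `O=C=O`, and the ring remains as the arene of `COc1ccccc1C`.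

The forecaster reasoned that the new arene ring and the release of a very stable small molecule would make the step strongly downhill. It reasoned that the methoxy group would act as a donor toward C5, which is probably mistaken, since in the adduct that group donates through the double bond to C8. In the forecaster's picture, the methyl group should act as a weaker donor toward C4. The forecaster expected both groups to bring the barrier below that of an unsubstituted parent. So downhill a step should put the transition state before the midpoint of bond breaking. The forecaster expected both bonds to stretch well beyond their equilibrium lengths all the same. Weighing the two arguments, the forecaster concluded that the transition state would be central.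

The energy comes first. Barriers are counted from the minimum at the reactant end of the path; unless something else is named they are given in electronic energy, in the gas phase, at ωB97M-V/def2-TZVP//B3LYP-D3(BJ)/def2-SVP. For this step the calculation gives a barrier of 19.0 kcal/mol in electronic energy above the minimum at the reactant end of the path at ωB97M-V/def2-TZVP//B3LYP-D3(BJ)/def2-SVP in the gas phase. The blind forecast of 29.0 kcal/mol for the barrier in electronic energy above the minimum at the reactant end of the path at ωB97M-V/def2-TZVP//B3LYP-D3(BJ)/def2-SVP in the gas phase came out 10.0 kcal/mol too high. The step as a whole comes with a reaction energy of -50.4 kcal/mol in electronic energy between the minima at the two ends of the path at ωB97M-V/def2-TZVP//B3LYP-D3(BJ)/def2-SVP in the gas phase.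

Next come the two bonds that break, beginning with the carbon-carbon bond. The optimised structures have a C4-C6 distance of 1.55 Å at the reactant end of the path and a C4-C6 distance of 1.71 Å at the transition state. The forecast of 2.15 Å for C4-C6 came out 0.44 Å too long. The carbon-oxygen bond runs from a C5-O1 distance of 1.47 Å at the reactant end of the path to a C5-O1 distance of 1.92 Å at the transition state. The forecast of 2.25 Å for C5-O1 came out 0.33 Å too long.

How far have the bonds come at the saddle point? The bond orders are of Wiberg's kind, in the IAO basis and the charges are IAO charges, at B3LYP-D3(BJ)/def2-SVP. The two breaking bonds show a C4-C6 bond order of 0.69 at the transition state and a C5-O1 bond order of 0.46. Inside the departing fragment the calculation has an O1-C6 bond order of 1.37. The two drawn ring double bonds stand at a C2-C10 bond order of 1.72 and a C8-C7 bond order of 1.57. Measured along the whole path, C4-C6 stands at 24% of its change in bond order, and C5-O1 stands at 49% of its change in bond order. The two breaking bonds have made 36% of their change in bond order on average. The blind forecast that the transition state would be central does not hold: this is an early transition state.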